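How do I read this reaction from its structures, and what can I say about its barrier?

Look at the groups that sit on and next to the reacting atoms in the drawing: `C[CH:8](C)[CH2:7][Se@:4](C)=[O:2]>>C[C:8](C)=[CH2:7].C[Se:4][OH:2]`. As drawn, from left to right, this step is a selenoxide syn elimination.

The left side is one molecule with selenium at its centre. Se4 is drawn with three groups: a methyl group, the oxygen O2 joined by a double bond, and the methylene carbon C7. These three groups are all different, and the drawing gives Se4 a defined configuration. C7 carries two hydrogens and links Se4 to C8. C8 carries two methyl groups, the carbon C7 and one hydrogen, H8. Of the hydrogens at the reacting carbons, H8 is the one that moves. O2 is drawn with no hydrogen on the left side, and its one neighbour is Se4.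

Now read across the arrow, one bond at a time. Two bonds break: C8-H8 and C7-Se4. One bond forms: H8-O2, which gives H8 a new partner on the oxygen. The bond C8-C7, a single bond on the left, rises to a double bond, and the bond Se4-O2, a double bond on the left, drops to a single bond. The three methyl groups stand on the same atoms on both sides of the arrow.

One molecule has become two. The alkene `[CH2:7]=[C:8](C)C` is new in its double bond: C8 now bears its two methyl groups and C7 its two hydrogens. The selenium compound `C[Se:4][OH:2]` is new in its hydroxyl group: Se4 now bears its methyl group and O2, and O2 bears the former H8.

Counted from the reactant at its lowest located minimum; in this class one molecule passes through the saddle point; all at B3LYP-D3(BJ)/def2-SVP, geometries and harmonic frequencies too, as an ideal gas at 298.15 K and 1 atm. A Gibbs free energy of activation adds to the electronic barrier the changes in zero-point energy, thermal enthalpy and, times minus the temperature, entropy. A correction of -4.2 kcal/mol leads from 19.2 kcal/mol in electronic energy to 15.0 kcal/mol in free energy. By itself the entropy term is -0.4 kcal/mol: on one molecule's way to the saddle point, translation and nearly all rotation stay as they were. Four in five of 69 counted reactions of the class show a correction from -4.3 kcal/mol to -3.0 kcal/mol, median -3.6 kcal/mol; here it lies inside that range. For a further reaction of the class: its electronic barrier less 3.6 kcal/mol, margin 0.7 kcal/mol: enough in at least four of five counted reactions. 19.2 kcal/mol less 3.6 kcal/mol leaves 15.6 kcal/mol; computed: 15.0 kcal/mol; the gap, 0.6 kcal/mol, lies inside the margin.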